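Here is the step: `[Au+:2]<-1(<-[P:1](C(C)(C)C)(c2c(-c3ccccc3)cccc2)C(C)(C)C)<-[C:6](#[C:8]1C)c1c(c([C@@H]2[N:7](C3=NC(=O)SC3)[N:4]=C(C2)c2ccccc2)ccc1)[OH:5]>>[Au:2](<-[P:1](C(C)(C)C)(c1ccccc1-c1ccccc1)C(C)(C)C)[c:6]1[c:8]([oH+:5]c2c1cccc2[C@@H]1[N:7]([N:4]=C(C1)c1ccccc1)C1=NC(=O)SC1)C`

Begin at the phenyl ring at the far end of the drawing. It sits on a five-membered ring that holds N4 and N7 as neighbours. N7 carries a second five-membered ring, with a sulfur atom and a carbonyl group. The first ring joins, through its carbon bonded to N7, a benzene ring. That benzene ring carries the hydroxyl group O5-H5 and, on the next carbon along, the alkyne C6-C8, with a methyl group on C8. What sits on the metal? At the start Au2 carries a biphenylyl di-tert-butylphosphine. Au2 also holds the alkyne side-on through C6 and C8. What happens here? The step is the attack of an ortho heteroatom on an aryl alkyne bound to gold. As the drawing has it, C8-O5 forms, and Au2-C8 breaks. The energies and geometries come from OrbMol v2, a neural network potential. The complex is a singly charged cation, treated without a counterion.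

The forecaster saw the structures, the type of step, the method and a remark on the start, and no number. The forecaster reasoned that the electron-rich phosphine held the alkyne firmly and donated strongly, which left the metal only a moderate activator, and that its biaryl and tert-butyl groups sat away from the closing ring. It judged that the aryl ring at C6 could carry developing charge while the methyl group put some positive character on C8, which helped attack there. Against this it weighed a neutral phenolic oxygen, whose lone pair was partly shared with the ring, and a five-membered closure that had to bend the alkyne, and it settled on a real but moderate barrier. It reasoned that with no base present H5 had to stay on O5, leaving a strongly acidic oxonium. The new furan ring and the strong bond from the metal to C6 seemed to offset that poorly placed charge, and it pictured the step as slightly uphill. It placed the saddle point fairly late, with the metal well slipped toward C6.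

What did the calculation find? OrbMol v2 approximates ωB97M-V/def2-TZVPD; a small network trained at this level on like steps corrected the electronic energies. Now read the profile. Numbers mean gas-phase electronic energy, counted from the starting minimum. The step takes a climb of 18.2 kcal/mol to the saddle point. The barrier is that of one starting conformer. For the barrier the forecast was 18.0 kcal/mol, 0.2 kcal/mol too low. The step ends 14.7 kcal/mol above its start. That leaves a return barrier of 3.5 kcal/mol. On the end minus the start the forecaster said 2.0 kcal/mol, which is 12.7 kcal/mol too low.

And the bonds? C8-O5 is 1.87 Å at the saddle point and 1.51 Å at the end. For C8-O5 at the transition state the forecast stood at 1.90 Å, 0.03 Å too long. Au2-C8 goes from 2.27 Å at the start to 2.92 Å at the saddle and to 3.04 Å at the end. The guess for Au2-C8 at the saddle, 2.65 Å, proved 0.27 Å too short. Where does the metal go? At the start Au2-C6 is 2.27 Å, at the saddle point 2.08 Å, at the end 2.06 Å. The angle Au2-C6-C8 runs from 75° through 118° at the transition state to 126°. At the transition state the angle P1-Au2-C6 is 178°, at the end 179°. Au2-P1 runs from 2.33 Å at the start to 2.31 Å in the transition structure and to 2.32 Å at the end. What of the alkyne itself? At the saddle point C6-C8 stands at 1.28 Å; it is 1.22 Å at the start and 1.32 Å at the end. And H5? At the transition state H5···N4 measures 1.9 Å; it is 2.4 Å at the start and 1.7 Å at the end. The contact H5···N7 is 2.1 Å at the start, 2.3 Å in the transition state and 2.3 Å at the end.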